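What could the forecaster see, and what not? It had the two drawn molecules, the list of bonds that change, and the method to be used; it had no energy, no length and no bond order. The reaction as drawn is `CC[C:8]#[N+:3][O-:6].COC(=O)[C:9](F)=[CH2:2]>>CC[C:8]1=[N:3][O:6][CH2:2][C@@:9]1(F)C(=O)OC`. To fix the names, partner A is `CC[C:8]#[N+:3][O-:6]`, which bears N3, O6 and C8, and partner B is `[CH2:2]=[C:9](F)C(=O)OC`, which bears C2 and C9. Reading the drawings alone, C8-C9 forms and O6-C2 forms, so a five-membered ring closes in the product `CC[C:8]1=[N:3][O:6][CH2:2][C@@:9]1(F)C(=O)OC`. C9 carries the fluorine and the ester group, while C2 is a plain methylene end.

How did the forecast get from there to numbers? The forecaster reasoned that the fluorine and the ester group pull electron density out of the alkene. It expected the carbon end of the dipole to reach toward C9, and it expected the oxygen end to trail on C2. The carbon-carbon contact should therefore be the shorter of the two at the saddle point. The forecaster thought that fluorine on C9 would resist close approach and would stretch that contact slightly. For the barrier, the forecaster reasoned that the electronic part would be small, but that bringing two molecules together would cost entropy. As for the position of the saddle point, the forecaster judged that both new bonds would still be long against their final lengths while the ring would already be well defined, so it guessed a central transition state.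

What has to be known first? The geometry of the saddle point, where the reacting atoms form a ring of five atoms. For the carbon-carbon contact the optimised structure has C8-C9 measuring 2.20 Å at the transition state, against C8-C9 measuring 1.52 Å at the product end of the path. On this distance, the blind forecast of 2.25 Å for C8-C9 at the transition state was 0.05 Å too long, which counts as a hit. What of the contact at the oxygen end? There the saddle point shows O6-C2 measuring 2.15 Å, and the finished bond appears as O6-C2 measuring 1.44 Å at the product end of the path. The blind forecast of 2.42 Å for O6-C2 at the transition state was 0.27 Å too long.

Lengths alone do not say how much bonding is in place. That needs a measure, and a convention for it: by bond order is meant the Wiberg bond order in the IAO basis, by charge the IAO charge, at B3LYP-D3(BJ)/def2-SVP. On that measure, the bond order of C8-C9 at the transition state, 0.29, and that of O6-C2, 0.31, are about the same. Set against the product, C8-C9 has covered 30% of the way to its product bond order at the transition state, and O6-C2 has covered 32% of the way to its product bond order. The calculation also assigns a synchronicity of 0.96 at the transition state, and along the path the bonds change in one stage. How much of the old bonding remains in the alkene and in the dipole? The analysis returns C9-C2 with a bond order of 1.51 at the transition state and C8-N3 with a bond order of 2.12. Does charge pass between the two molecules? In the computed populations, partner A has given up 0.04 e of charge at the transition state. Where along the way does the saddle point then lie? Averaged over both contacts, the two forming bonds have made 31% of their change in bond order on average at the transition state. As to position, the blind forecast that the transition state would be central does not hold: the saddle point is early.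

Now the question of height, which needs a convention before any number: the level is M06-2X/def2-TZVP//B3LYP-D3(BJ)/def2-SVP in the gas phase and the energies are given in free energy (harmonic, 1 M), unless something else is named; a barrier is counted from the separated molecules. What does it cost to bend each molecule into shape? In the split of the electronic barrier, the electronic distortion energy of partner A at B3LYP-D3(BJ)/def2-SVP in the gas phase, 20.9 kcal/mol, is larger than that of partner B, 6.5 kcal/mol. Against this stands an electronic interaction energy of -19.0 kcal/mol between the two distorted partners at the transition state at B3LYP-D3(BJ)/def2-SVP in the gas phase. What remains is an 8.5 kcal/mol barrier in electronic energy above the separated molecules at B3LYP-D3(BJ)/def2-SVP in the gas phase. Where does the reaction end? The product side lies at a -26.2 kcal/mol reaction energy in free energy (harmonic, 1 M) between the separate, relaxed molecules of the two sides at M06-2X/def2-TZVP//B3LYP-D3(BJ)/def2-SVP in the gas phase. How much does the height depend on the method chosen? With the structures kept fixed, on the geometries optimised at B3LYP-D3(BJ)/def2-SVP, the saddle point's and those of the minima on both sides, the barrier in free energy (harmonic, 1 M) above the separated molecules in the gas phase comes to 20.5 kcal/mol at B3LYP-D3(BJ)/def2-SVP, 20.9 kcal/mol at PBE0-D3(BJ)/def2-SVP, 24.4 kcal/mol at ωB97X-D/def2-SVP, 27.8 kcal/mol at ωB97X-D/def2-TZVP and 28.1 kcal/mol at M06-2X/def2-TZVP. On the height, then, the blind forecast of 23.0 kcal/mol for the barrier in free energy (harmonic, 1 M) above the separated molecules at M06-2X/def2-TZVP//B3LYP-D3(BJ)/def2-SVP in the gas phase was 5.1 kcal/mol too low.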